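Student: Could you walk me along the path of this reaction, `c1ccc([N+:7](=[CH2:9])[O-:2])cc1.c1coc([C:4]#[CH:8])n1>>c1ccc([N:7]2[CH2:9][C:4](c3ncco3)=[CH:8][O:2]2)cc1`, from the reactants to the product?

Tutor: Gladly, and we begin with the bonds. Two bonds have to be made, C9-C4 and O2-C8, and neither exists in the reactants. As drawn, C9-N7 drops to a single bond, and C4-C8 goes from a triple bond to a double bond. Now read the partners atom by atom. In the left one, N7 carries the phenyl ring and a formal plus charge, it is doubly bonded to the methylene carbon C9, and it holds O2, which bears a formal minus charge. In the right one, C4 and C8 share the triple bond; C4 carries the oxazole ring and C8 carries one hydrogen. Join C9 to C4 and O2 to C8, and a ring closes through N7, C9, C4, C8 and O2, five atoms in all. In that drawn ring the formal charges are gone, the double bond lies between C4 and C8, and the phenyl and oxazole rings stand on N7 and C4 as they did in the partners.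

As drawn, from left to right, this step is a 1,3-dipolar cycloaddition of a nitrone to an alkyne. Along the path the bonds change in one stage.

With the structures in hand, two conventions are needed for the numbers. Here the level is B3LYP-D3(BJ)/def2-SVP in the gas phase, energies are told in electronic energy and a barrier is measured from the complex of the two partners, save where something else is named. Charges are IAO charges and bond orders are Wiberg bond orders in the IAO basis.

Begin at the two pairs of atoms that must meet, C9 with C4 and O2 with C8. At 24% of the stretch of the path in which the bonds change, the electronic energy at B3LYP-D3(BJ)/def2-SVP in the gas phase is 6.9 kcal/mol above the complex of the two partners, with C9-C4 at 2.49 Å (bond order 0.12), O2-C8 at 2.32 Å (0.15).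

Where on this stretch does the transition state lie? The transition state is reached at 41% of the stretch of the path in which the bonds change.

Is this transition state early or late? Early or late is judged here by the bond orders: on average the two forming bonds have come 28% of their way at the transition state (early under 40%, late over 60%), which makes it early; the place on the way, in per cent of the stretch, is a second measure.

How high is the barrier at that point? The calculation gives a barrier of 9.1 kcal/mol at B3LYP-D3(BJ)/def2-SVP in the gas phase, in electronic energy, above the complex of the two partners. Beside it stands a barrier of 12.2 kcal/mol at ωB97M-V/def2-TZVP//B3LYP-D3(BJ)/def2-SVP in the gas phase, in electronic energy, above the complex of the two partners.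

Now look once more at C9-C4 and O2-C8. Next on the path, at 50% of the stretch of the path in which the bonds change, the electronic energy at B3LYP-D3(BJ)/def2-SVP in the gas phase is 8.1 kcal/mol above the complex of the two partners, with C9-C4 at 2.13 Å (bond order 0.41), O2-C8 at 2.04 Å (0.41). The point at 50% of that stretch is not the path's end: its energy stands 60.5 kcal/mol above the minimum at the product end of the path. In the calculation the step carries a reaction energy of -52.4 kcal/mol at B3LYP-D3(BJ)/def2-SVP in the gas phase, in electronic energy, between the minima at the two ends of the path.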